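Which bonds have to be made and broken in `C[Si](C)(C)Cc1cccc[c:8]1[N+:1]#[C-:7]>>C[Si](C)(C)Cc1cccc[c:8]1[C:7]#[N:1]`, and what stands at the reacting atoms on each side?

As drawn, from left to right, this step is a rearrangement of an isocyanide to a nitrile.

The answer starts with two bonds: C8-C7 forms and C8-N1 breaks. The reactant is a benzene ring with two substituents on neighbouring ring carbons. One of these ring carbons is C8, which carries the isocyano group through N1 and bears no hydrogen. In that group N1 is joined to C7 by a triple bond, N1 bears a formal positive charge and C7 a formal negative charge. C7 is the terminal atom of the group, with N1 as its one partner. The other ring carbon carries a methylene group, and that methylene is joined to a silicon atom bearing three methyl groups. The product is an isomer of the reactant, a nitrile. Its ring carbon C8 carries the cyano group through C7, and C7 is joined to N1 by a triple bond. N1 is now the terminal atom, bonded to C7 alone, and neither atom of the cyano group bears a formal charge.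

Electronic energies in the gas phase are used throughout; a reaction energy is the difference between the reactant and the product, each at its lowest located minimum; one set of geometries, optimised at B3LYP-D3(BJ)/def2-SVP, serves both levels.

From B3LYP-D3(BJ)/def2-SVP to B3LYP-D3(BJ)/def2-TZVP this step's reaction energy goes from -19.4 kcal/mol to -21.0 kcal/mol: a shift of -1.6 kcal/mol.

For this class (192 counted steps), shifts run from -1.7 kcal/mol to -1.3 kcal/mol in eight cases of ten, with a median of -1.6 kcal/mol; this step is among those counted and lies inside that span.

On a further step of the class, its reaction energy at B3LYP-D3(BJ)/def2-SVP less 1.6 kcal/mol stands for the one at B3LYP-D3(BJ)/def2-TZVP, with a margin of 0.3 kcal/mol (how far the span above reaches from its median); the margin tells how well the one level can stand in for the other in this class, not how accurate either is.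

Worked on this step, -19.4 kcal/mol less 1.6 kcal/mol makes -21.0 kcal/mol: the value at B3LYP-D3(BJ)/def2-TZVP, to the tenth.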